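Question: how does `[H]/N=[C:2]1/[N:9]=[N:1]C[N:8]1C` rearrange to `CN1CN1N=C=N`, where on the path does the transition state lie, and how high is the barrier?

Two bonds carry the reaction as drawn. N8-N1 forms, and N8-C2 breaks. The labelled reaction is `[H]/N=[C:2]1/[N:9]=[N:1]C[N:8]1C>>C[N:8]1C[N:1]1[N:9]=[C:2]=N`. In the reactant, N8 is the ring nitrogen that bears the methyl group. It is bonded to C2, the carbon that carries the imine group outside the ring, and to the ring methylene group. C2 is bonded on its other side to N9, N9 is double-bonded to N1, and N1 is bonded to the same methylene group, so the reactant holds a ring of five atoms. In the product, N8, the methylene carbon and N1 make up a ring of three atoms, and N1 carries a chain that runs through N9 to C2 and ends at the outer nitrogen. N8 therefore changes its partner from C2 to N1, and the five-membered ring is given up for the three-membered one. In the drawn structures N9-N1 drops to a single bond, and C2-N9 rises to a double bond. At the transition state the reacting atoms N8, C2, N9 and N1 form a ring of four atoms.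

Three things are open. Where in the bond-changing stretch does the top of the path come? How do the two bonds to N8 stand there? How high is the climb?

Two conventions are needed to follow the path. On the bonds, by bond order is meant the Wiberg bond order in the IAO basis, by charge the IAO charge. On the energies, what follows is electronic energy at B3LYP-D3(BJ)/def2-SVP in the gas phase wherever nothing else is named, with each barrier counted from the minimum at the reactant end of the path.

The place to look is N8, held between the carbon it leaves and the nitrogen it joins. On the location of the top, the transition state comes at 42% of the stretch of the path in which the bonds change. The optimised path shows that at 42% of the stretch of the path in which the bonds change the electronic energy at B3LYP-D3(BJ)/def2-SVP in the gas phase is 88.0 kcal/mol above the minimum at the reactant end of the path, with N8-N1 at 1.71 Å (bond order 0.69), N8-C2 at 1.63 Å (0.69). As for the two bonds to N8, at the transition state, N8-N1 is further along than N8-C2. On the character of the saddle point, judged by how far the bond changes have come, the transition state is central. On the shape of the profile, the path runs in one stage.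

Beyond the top, the same two distances from N8 are the ones to watch, now on the product side, where the small ring is closing and the chain on N1 is being set free. In the calculation, at 76% of the stretch of the path in which the bonds change the electronic energy at B3LYP-D3(BJ)/def2-SVP in the gas phase is 79.0 kcal/mol above the minimum at the reactant end of the path, with N8-N1 at 1.50 Å (bond order 0.92), N8-C2 at 1.87 Å (0.33).

That leaves the height of the climb. The path itself has a barrier of 88.0 kcal/mol in electronic energy above the minimum at the reactant end of the path at B3LYP-D3(BJ)/def2-SVP in the gas phase. Single-point energies on the same geometries yield a barrier of 86.9 kcal/mol in electronic energy above the minimum at the reactant end of the path at ωB97M-V/def2-TZVP//B3LYP-D3(BJ)/def2-SVP in the gas phase.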